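Student: When someone quotes the barrier of this cycloaddition, which number do they mean?

Tutor: Let us begin with the two molecules as drawn. The diene `[CH2:6]=[CH:8]/[CH:2]=[CH:9]/[N+](=O)[O-]` is a chain of four carbons, C9, C2, C8 and C6, with a nitro group on C9 and a plain methylene end at C6. Its partner `CO/[CH:5]=[CH:1]/C#N` has one reacting double bond, with a methoxy group on C5 and a cyano group on C1. In the product `CO[C@H:5]1[C@H:1](C#N)[CH2:6][CH:8]=[CH:2][C@H:9]1[N+](=O)[O-]` two new bonds appear: C6-C1 forms and C9-C5 forms. C8-C2 rises to a double bond, while C6-C8, C2-C9 and C1-C5 each drop to a single bond. At the exo transition state the reacting atoms make a ring of six.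

A forecaster who saw only these structures reasoned as follows. It reasoned that the nitro group should make the diene's open end hungry for electrons, and that the methoxy group should push density onto C1. The forecaster thought this push and pull would ease the addition, but it reasoned that the cyano group would take back some of the push. For the reaction energy, the forecaster argued that trading two pi bonds for two sigma bonds should release plenty of energy, and that the conjugation given up in both partners should hold some of it back.

Before any energy we need a convention: barriers are counted from the separated molecules; unless something else is named they are given in electronic energy, in the gas phase, at ωB97M-V/def2-TZVP//B3LYP-D3(BJ)/def2-SVP. In that convention the saddle point has a barrier in electronic energy above the separated molecules at ωB97M-V/def2-TZVP//B3LYP-D3(BJ)/def2-SVP in the gas phase that comes to 20.3 kcal/mol. The blind forecast of 22.0 kcal/mol for the barrier in electronic energy above the separated molecules at ωB97M-V/def2-TZVP//B3LYP-D3(BJ)/def2-SVP in the gas phase came out 1.7 kcal/mol too high, which counts as a hit. As for the energy of the whole step, the blind forecast of -38.0 kcal/mol for the reaction energy in electronic energy between the separate, relaxed molecules of the two sides at ωB97M-V/def2-TZVP//B3LYP-D3(BJ)/def2-SVP in the gas phase came out 2.1 kcal/mol too high.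

Now the starting point of the count. The two partners can form a complex on their way to the saddle point, and from there the calculation finds a barrier in electronic energy above the complex of the two partners at ωB97M-V/def2-TZVP//B3LYP-D3(BJ)/def2-SVP in the gas phase that comes to 24.8 kcal/mol. The same saddle point thus carries two numbers, each tied to its own zero.

Next comes the level of theory, with the structures left untouched: on the geometries optimised at B3LYP-D3(BJ)/def2-SVP, the saddle point's and those of the minima on both sides, the barrier in electronic energy above the separated molecules in the gas phase comes to 13.5 kcal/mol at B3LYP-D3(BJ)/def2-SVP, 13.7 kcal/mol at B3LYP-D3(BJ)/6-31G(d), 16.0 kcal/mol at M06-2X/6-31G(d), 19.9 kcal/mol at ωB97X-D/6-311+G(d,p) and 20.3 kcal/mol at ωB97M-V/def2-TZVP. Against the geometry's own level, going from B3LYP-D3(BJ)/def2-SVP to B3LYP-D3(BJ)/6-31G(d)//B3LYP-D3(BJ)/def2-SVP, in electronic energy in the gas phase, moves the barrier, counted from the separated molecules, by 0.2 kcal/mol, which counts as about the same. With another functional, going from B3LYP-D3(BJ)/def2-SVP to M06-2X/6-31G(d)//B3LYP-D3(BJ)/def2-SVP, in electronic energy in the gas phase, raises the barrier, counted from the separated molecules, by 2.5 kcal/mol. One further comparison: going from B3LYP-D3(BJ)/def2-SVP to ωB97X-D/6-311+G(d,p)//B3LYP-D3(BJ)/def2-SVP, in electronic energy in the gas phase, raises the barrier, counted from the separated molecules, by 6.4 kcal/mol.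

The medium comes at the end. For toluene, going from the gas phase to the SMD (solvation model based on density) continuum model of toluene at B3LYP-D3(BJ)/def2-SVP, in electronic energy, raises the barrier, counted from the separated molecules, by 1.6 kcal/mol. For acetonitrile in the same kind of model, going from the gas phase to the SMD (solvation model based on density) continuum model of acetonitrile at B3LYP-D3(BJ)/def2-SVP, in electronic energy, raises the barrier, counted from the separated molecules, by 1.3 kcal/mol. With the other continuum model, going from the gas phase to a conductor-like polarizable continuum model of acetonitrile at B3LYP-D3(BJ)/def2-SVP, in electronic energy, raises the barrier, counted from the separated molecules, by 1.9 kcal/mol.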